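Look at the groups on and next to the reacting atoms in this reaction as drawn: `CS[c:9]1o[cH:4][cH:3][cH:2]1.c1csc([CH:1]=[O:7])c1>>CS[C@:9]12O[C@H:4]([CH:3]=[CH:2]1)[C@H:1](c1cccs1)[O:7]2`. As drawn, from left to right, this step is a hetero-Diels-Alder reaction of a diene with a heterodienophile. What is the left-hand molecule? It is a furan with a methylthio group on C9, a ring carbon bonded to the ring oxygen. That oxygen is also bonded to C4, so both ends of the diene, C9 and C4, stand next to it. C4 carries one hydrogen, and so do the inner carbons C2 and C3. And the partner? It is an aldehyde on a thiophene ring: C1 is the aldehyde carbon, doubly bonded to O7, and it carries one hydrogen and the thiophene ring, joined at the ring carbon next to the sulfur.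

Which bonds change? Two bonds form. C4-C1 forms between the end of the diene that carries hydrogen and the aldehyde carbon, and C9-O7 forms between the end that carries the methylthio group and the aldehyde oxygen. C1-O7 drops to a single bond. Inside the furan ring, C4-C3 and C2-C9 each drop to a single bond, and C3-C2 rises to a double bond.

What is new in the product? A ring of six atoms runs through C9, C2, C3, C4, C1 and O7, and the old furan oxygen now bridges C9 and C4. C9 bears the methylthio group and two oxygens, and C1 bears the thiophene ring, one hydrogen and O7.

Geometries from B3LYP-D3(BJ)/def2-SVP; on them electronic energies in the gas phase, barriers from the separated molecules. At B3LYP/def2-SVP this step's barrier is 30.5 kcal/mol, at B3LYP-D3(BJ)/def2-SVP 21.6 kcal/mol: a move by -8.9 kcal/mol. For that change the class's median is -7.2 kcal/mol over 638 steps computed alike; eight of ten lie between -8.9 kcal/mol and -6.0 kcal/mol; this step lies at the lower edge of that span. Add the class's median to a barrier at B3LYP/def2-SVP: in eight of ten or more of these steps the sum lay within 1.7 kcal/mol of the barrier at B3LYP-D3(BJ)/def2-SVP; on a next step of the class allow for as much. This step's own sum, 23.3 kcal/mol, misses its barrier at B3LYP-D3(BJ)/def2-SVP by 1.7 kcal/mol: within the allowance.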